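The forecaster had before it the two drawn structures, the list of bonds that change, and the method and medium to be used; it had no geometry of the saddle point and no energy. The reactant is `O=[C:1](O)[O:9]/[CH:8]=[CH:7]/O` and the product is `O=[C:1](O)[CH:7](O)[CH:8]=[O:9]`. Read side by side, the drawings show a shift of the carboxyl carbon. In the reactant C1 is bonded to O9, and O9 sits on C8 of a carbon-carbon double bond whose other carbon, C7, carries a hydroxyl group. In the product C1 is bonded to C7, which keeps its hydroxyl group, and C8 is an aldehyde carbon with O9 as its oxygen. C1-O9 breaks and C7-C1 forms. C7-C8 drops to a single bond, and C8-O9 rises to a double bond. The four reacting atoms C1, O9, C8 and C7 close a ring of four at the saddle point.

From this the forecaster reasoned that a shift through so small a ring should be costly. It thought that polar character would ease it. The forecaster pictured the carboxyl group as a good leaving fragment, and it pictured the remaining fragment as one whose positive charge would be shared over O9, C8 and C7 and supported by the hydroxyl group on C7 (a mistaken picture, since a polar cleavage of C1-O9 would leave the carboxyl group positive and the remaining fragment a negative enolate). The forecaster inferred that the barrier would therefore stay below what the ring alone might demand. The forecaster judged the product to be the more stable side, since a carbonyl group and a carbon-carbon single bond would replace a carbon-oxygen single bond and a carbon-carbon double bond. On the position of the transition state its guess was central. The forecaster expected C1-O9 to be clearly stretched there, and it expected C7-C1 to be long still.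

The geometry of the saddle point comes first. The calculation gives 1.69 Å for C1-O9 and 2.06 Å for C7-C1 at the transition state. For what follows, by bond order is meant the Wiberg bond order in the IAO basis, by charge the IAO charge, at B3LYP-D3(BJ)/def2-SVP on the data set's geometries. At the saddle point the calculation gives a C1-O9 bond order of 0.55 at the transition state and a C7-C1 bond order of 0.36. The two bonds that shift within the ring show a C7-C8 bond order of 1.32 and a C8-O9 bond order of 1.41. On how far the breaking and the forming bond have changed: C1-O9 stands at 46% of its change in bond order, and C7-C1 stands at 40% of its change in bond order. As an average, the two forming and breaking bonds have made 43% of their change in bond order on average. The question of polar character is addressed by the charges, for which the calculation gives C1 with a charge of 0.57 e, C7 with a charge of -0.08 e and O9 with a charge of -0.33 e. The forecaster's picture of positive charge on O9 and C7 does not hold: both are negative.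

For the energies, the level is B3LYP-D3/TZVP in the gas phase and the energies are given in electronic energy, unless something else is named; a barrier is counted from the reactant as the data set optimised it on its own. Bond orders and charges are ours, at B3LYP-D3(BJ)/def2-SVP on the geometries of the RGD1 data set; the energies are that set's own, at B3LYP-D3/TZVP; the set assigned the saddle point to this reaction with a trained classifier, and it reports no path followed from it at a DFT level. The data set lists this step in the opposite direction: the side told here as the reactant is the one that it lists as the product, and the barrier told here is counted from the data set's own energies of the saddle point and of that side. The calculation gives a 58.6 kcal/mol barrier in electronic energy at B3LYP-D3/TZVP in the gas phase (above the reactant as the data set optimised it on its own). Between the two sides it gives a reaction energy in electronic energy at B3LYP-D3/TZVP in the gas phase (between the molecules of the two sides, each as the data set optimised it on its own) that comes to -7.3 kcal/mol. For the back reaction it gives a reverse barrier of 65.9 kcal/mol in electronic energy at B3LYP-D3/TZVP in the gas phase (above the product as the data set optimised it on its own).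

The verdicts can now be taken item by item. On the height of the barrier: the blind forecast of 38.0 kcal/mol for the barrier in electronic energy at B3LYP-D3/TZVP in the gas phase (above the reactant as the data set optimised it on its own) lies 20.6 kcal/mol under the calculated value. On the position of the transition state: the blind forecast that the transition state would be central holds: this is a central transition state. On the breaking bond: the blind forecast of 1.90 Å for C1-O9 at the transition state is 0.21 Å longer than the calculated value. On the forming bond: the forecast of 2.20 Å for C7-C1 is 0.14 Å longer than the calculated value and counts as a hit.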